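The forecaster had before it two drawn molecules, the bonds that change, and the level and medium. It had no geometry, no energy and no orbital from the calculation. The reaction is `Cl[c:9]1o[cH:3][cH:8][cH:2]1.O=C[C:6](F)=[CH2:1]>>O=C[C@@:6]1(F)[C@@:9]2(Cl)O[C@H:3]([CH:8]=[CH:2]2)[CH2:1]1`, and partner A is `Cl[c:9]1[cH:2][cH:8][cH:3]o1`, which bears C2, C3, C8 and C9, and partner B is `[CH2:1]=[C:6](F)C=O`, which bears C1 and C6.

What do the drawings alone say? Partner A is a five-membered ring with one oxygen; C9 bears the chlorine and C3 bears a hydrogen, and both are joined to the ring oxygen. In partner B, C6 carries the fluorine and the formyl group, and C1 is a methylene end. C9-C6 forms and C3-C1 forms, so a new six-membered carbon ring closes with the oxygen as a bridge across it. C2-C8 rises to a double bond. C6-C1, C9-C2 and C3-C8 drop to single bonds.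

Which of the two new bonds did the forecaster take to be the shorter at the saddle point? The forecaster reasoned that the formyl group would draw electron density out of the alkene and make C1 its most electrophilic site. It reasoned that the ring oxygen would feed both C3 and C9, but that the chlorine on C9 should leave the attack to C3. C3-C1 was therefore expected to be clearly the shorter contact. C9-C6 was expected to stay the longer one, since the forecaster thought that two substituted carbons would come together less readily.

How high did the forecaster set the barrier? The forecaster argued that partner A would have to surrender the stabilisation of its cyclic conjugation on the way up, and that the chlorine should weaken it as a donor. It thought that the formyl group would help partner B, while the joining of two molecules would cost free energy in the gas phase. From the bond formation it pictured at the two contacts, the forecaster concluded that the saddle point should lie at a central position on the path.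

Now the optimised saddle point, where the reacting atoms form a ring of six atoms in the exo arrangement, with the formyl group s-cis to the C6-C1 double bond. It has a single imaginary frequency of 415i cm-1. One contact of that ring is C9-C6 at 2.61 Å at the transition state. On this length, the forecast of 2.55 Å for C9-C6 came out 0.06 Å too short, which counts as a hit.

The other contact is C3-C1 at 1.86 Å. The forecast of 2.12 Å for C3-C1 came out 0.26 Å too long.

How far have the bonds come? For what comes next, by bond order is meant the Wiberg bond order in the IAO basis, by charge the IAO charge, at B3LYP-D3(BJ)/def2-SVP. In these terms C9-C6 has made 21% of its change in bond order at the transition state, and C3-C1 has made 61% of its change in bond order. The calculation adds that on average the two forming bonds stand at 41% of their change in bond order. As to where the saddle point stands on the path, the blind forecast that the transition state would be central holds: the saddle point is central.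

How do the two molecules share electrons there? Among the frontier orbitals, the gap from the HOMO of partner A to the LUMO of partner B at B3LYP-D3(BJ)/def2-SVP, 4.0 eV, is smaller than the gap from the HOMO of partner B to the LUMO of partner A at B3LYP-D3(BJ)/def2-SVP, 7.6 eV. At the saddle point partner A has given up 0.19 e of charge at the transition state.

What does it cost to get there? For the energies, the level is ωB97M-V/def2-TZVP//B3LYP-D3(BJ)/def2-SVP in the gas phase and the energies are given in free energy (low modes after Grimme, 1 M), unless something else is named; a barrier is counted from the separated molecules. Bending the two molecules into shape has its price, and the 17.5 kcal/mol of electronic energy to distort partner A, the 12.9 kcal/mol of electronic energy to distort partner B and the electronic interaction energy of -17.3 kcal/mol between them add up to the barrier of 13.1 kcal/mol in electronic energy above the separated molecules at B3LYP-D3(BJ)/def2-SVP in the gas phase.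

The question left is the height in free energy. The result is a barrier in free energy (low modes after Grimme, 1 M) above the separated molecules at ωB97M-V/def2-TZVP//B3LYP-D3(BJ)/def2-SVP in the gas phase that comes to 32.4 kcal/mol. Against that value, the blind forecast of 29.0 kcal/mol for the barrier in free energy (low modes after Grimme, 1 M) above the separated molecules at ωB97M-V/def2-TZVP//B3LYP-D3(BJ)/def2-SVP in the gas phase came out 3.4 kcal/mol too low.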